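Let us begin with the bonds. In `c1ccc(/[CH:7]=[CH:4]/[O:9][CH2:1][CH:5]=[CH2:6])nc1` the bond C7-C6 forms and the bond O9-C1 breaks. Those two are the only ones that are made or lost outright. What happens to the four bonds in between? Read them off the drawn structures: C4-O9 rises to a double bond, and C1-C5 rises to a double bond. C7-C4 drops to a single bond, and C5-C6 drops to a single bond. You end at `c1ccc([C@@H:7]([CH2:6][CH:5]=[CH2:1])[CH:4]=[O:9])nc1`, an aldehyde whose allyl group now hangs on C7, the carbon next to the pyridine ring.

Now count the atoms that take part: C7, C4, O9, C1, C5, C6. At the saddle point the reacting atoms form a ring of six atoms, and the calculation finds it in the chair shape.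

How high is the barrier, and how does the answer depend on the level that you ask? Before any energy you need the convention: the level is B3LYP-D3(BJ)/def2-SVP in the gas phase and the energies are given in electronic energy, unless something else is named; a barrier is counted from the reactant at its lowest located minimum. All structures stay as this level optimised them, and every other level is a single point on them.

For the geometry's own level the result is a barrier in electronic energy above the reactant at its lowest located minimum at B3LYP-D3(BJ)/def2-SVP in the gas phase that comes to 27.9 kcal/mol. What lies on the product side? There the calculation has a -10.9 kcal/mol reaction energy in electronic energy between the separate, relaxed molecules of the two sides at B3LYP-D3(BJ)/def2-SVP in the gas phase.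

Take the next level by its name, and you get a barrier in electronic energy above the reactant at its lowest located minimum at M06-2X/6-31G(d)//B3LYP-D3(BJ)/def2-SVP in the gas phase that comes to 33.4 kcal/mol. Which way is the shift? Here set against B3LYP-D3(BJ)/def2-SVP, M06-2X/6-31G(d)//B3LYP-D3(BJ)/def2-SVP raises the barrier, counted from the reactant at its lowest located minimum, by 5.5 kcal/mol, both in electronic energy in the gas phase. The reaction energy comes out as a -11.3 kcal/mol reaction energy in electronic energy between the separate, relaxed molecules of the two sides at M06-2X/6-31G(d)//B3LYP-D3(BJ)/def2-SVP in the gas phase.

Go on through the basis sets, and you meet a barrier in electronic energy above the reactant at its lowest located minimum at M06-2X/6-311+G(d,p)//B3LYP-D3(BJ)/def2-SVP in the gas phase that comes to 32.4 kcal/mol. As for the shift, set against B3LYP-D3(BJ)/def2-SVP, M06-2X/6-311+G(d,p)//B3LYP-D3(BJ)/def2-SVP raises the barrier, counted from the reactant at its lowest located minimum, by 4.6 kcal/mol, both in electronic energy in the gas phase. Beside it stands a -12.8 kcal/mol reaction energy in electronic energy between the separate, relaxed molecules of the two sides at M06-2X/6-311+G(d,p)//B3LYP-D3(BJ)/def2-SVP in the gas phase.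

Then comes a barrier in electronic energy above the reactant at its lowest located minimum at M06-2X/def2-TZVP//B3LYP-D3(BJ)/def2-SVP in the gas phase that comes to 33.7 kcal/mol. For this level, set against B3LYP-D3(BJ)/def2-SVP, M06-2X/def2-TZVP//B3LYP-D3(BJ)/def2-SVP raises the barrier, counted from the reactant at its lowest located minimum, by 5.9 kcal/mol, both in electronic energy in the gas phase. Its product side shows a -10.7 kcal/mol reaction energy in electronic energy between the separate, relaxed molecules of the two sides at M06-2X/def2-TZVP//B3LYP-D3(BJ)/def2-SVP in the gas phase.

One level is left. It yields a barrier in electronic energy above the reactant at its lowest located minimum at ωB97X-D/6-311+G(d,p)//B3LYP-D3(BJ)/def2-SVP in the gas phase that comes to 31.6 kcal/mol, along with a -16.0 kcal/mol reaction energy in electronic energy between the separate, relaxed molecules of the two sides at ωB97X-D/6-311+G(d,p)//B3LYP-D3(BJ)/def2-SVP in the gas phase. And the shift? Set against B3LYP-D3(BJ)/def2-SVP, ωB97X-D/6-311+G(d,p)//B3LYP-D3(BJ)/def2-SVP raises the barrier, counted from the reactant at its lowest located minimum, by 3.7 kcal/mol, both in electronic energy in the gas phase.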